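`C[C:5](=O)[C@:7]1(C2CC2)[CH:6]=[CH:2][CH:9]=[CH:4]1`

C7, the one ring carbon with no hydrogen, carries two groups: an acetyl group, attached through its carbonyl carbon C5, and a cyclopropyl group. Its ring neighbours are C6 and C4, and each of them bears one hydrogen and nothing else. The reaction as drawn is `C[C:5](=O)[C@:7]1(C2CC2)[CH:6]=[CH:2][CH:9]=[CH:4]1>>C[C:5](=O)[C@H:6]1[C:7](C2CC2)=[CH:4][CH:9]=[CH:2]1`.

As drawn, from left to right, this step is a [1,5]-sigmatropic shift of an acyl group around a cyclopentadiene ring.

What does the ring of the reactant look like? It has five carbons. Reading round from C7 gives C6, C2, C9 and C4. The two double bonds are C6-C2 and C9-C4, and the single bond C2-C9 joins them. C7 is tied to both C6 and C4 by single bonds.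

Which bonds break and form? One of each. C5-C7 breaks, and this is the bond that holds the acetyl group on C7. C5-C6 forms, and it ties the same carbonyl carbon to the ring neighbour C6. The methyl group and the oxygen on C5 keep their bonds to it.

What becomes of the ring bonds? Four of them change as drawn. C7-C4 rises to a double bond, and C2-C9 rises to a double bond. C6-C2 drops to a single bond, and C9-C4 drops to a single bond.

What stays as it was? The cyclopropyl group remains on C7, and none of the bonds of its three-membered ring changes. C2, C9 and C4 each bear one hydrogen on both sides of the arrow.

What is new in the product? In `C[C:5](=O)[C@@H:6]1[CH:2]=[CH:9][CH:4]=[C:7]1C1CC1` the ring carbon with no double bond is C6, which now bears the acetyl group beside its hydrogen and is drawn with a defined configuration. C7 now bears the cyclopropyl group alone as its substituent.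

In this class one molecule passes through the saddle point; level, geometries and harmonic frequencies: B3LYP-D3(BJ)/def2-SVP, gas phase; both barriers count from the reactant at its lowest located minimum.

The energy that vibrations keep at absolute zero, the zero-point energy, differs between starting point and saddle point: that difference is added.

18.4 kcal/mol in electronic energy, 17.7 kcal/mol with zero-point energy: a correction of -0.7 kcal/mol.

In the 145 reactions counted for this class the median correction is -1.0 kcal/mol, four in five from -1.5 kcal/mol to -0.8 kcal/mol.

A margin of 0.5 kcal/mol around the electronic barrier less 1.0 kcal/mol took in at least four in five of these reactions: keep it for a further reaction.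

Here: 18.4 kcal/mol less 1.0 kcal/mol leaves 17.4 kcal/mol, against 17.7 kcal/mol computed: 0.3 kcal/mol apart, inside the margin.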